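Notes to self on the ring contraction `C[c:7]1[c:4](C)[nH][c:9](=O)[nH:3]1>>[H]/[N:3]=[C:7](\C)[C@:4]1(C)N[C:9]1=O`. Start with what is drawn. The reactant `C[c:7]1[nH:3][c:9](=O)[nH][c:4]1C` is a five-membered ring: two ring carbons, C7 and C4, joined to each other, each with a methyl group; two ring nitrogens, each with a hydrogen; and the carbonyl carbon C9 sitting between the two nitrogens. N3 is the nitrogen that links C7 to C9. The unlabelled nitrogen links C4 to C9 and keeps both of those bonds throughout.

In the product `[H]/[N:3]=[C:7](\C)[C@:4]1(C)N[C:9]1=O` the carbonyl carbon has moved. C9-C4 forms, which closes a three-membered ring of C4, C9 and the unlabelled nitrogen. N3-C9 breaks, which leaves N3 attached only to C7 and its hydrogen. N3-C7 rises to a double bond, drawn as an imine outside the small ring. C7-C4 drops to a single bond. The reacting atoms N3, C7, C4 and C9 make up a four-membered ring at the transition state.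

What would one expect from the structures alone? The forecaster reasoned that the reactant gives up the delocalization of its ring and gets a three-membered ring in exchange, so the barrier should be very high. The forecaster thought that the methyl groups and the remaining nitrogen on C9 would help somewhat, but that this help could not make up for the loss. On the sequence, the forecaster argued that C9 would have to pivot around the nitrogen it keeps, so the old bond should stretch before the new contact could be made. The forecaster saw no intermediate to stop in and expected a single event through one transition state. The forecaster judged that a product so costly to make should put the transition state late.

Conventions before any numbers: unless something else is named, an energy here is an electronic energy at B3LYP-D3(BJ)/def2-SVP in the gas phase, and a barrier is counted from the minimum at the reactant end of the path. Also, by bond order is meant the Wiberg bond order in the IAO basis, by charge the IAO charge.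

Now along the path. The thing to watch in the middle of the stretch is where C9 stands between its old partner N3 and its new partner C4: at 50% of the stretch of the path in which the bonds change the electronic energy at B3LYP-D3(BJ)/def2-SVP in the gas phase is 84.4 kcal/mol above the minimum at the reactant end of the path, with C9-C4 at 2.05 Å (bond order 0.18), N3-C9 at 2.10 Å (0.36). On which of the two bonds moves when: the blind forecast that N3-C9 would change before C9-C4 along the path holds: along the path N3-C9 changes before C9-C4.

Where is the top? On the position of the transition state: the forecast that the transition state would be late does not hold: judged by how far the bond changes have come, the transition state is central. For its height the calculation gives a barrier of 86.1 kcal/mol in electronic energy above the minimum at the reactant end of the path at B3LYP-D3(BJ)/def2-SVP in the gas phase. A single-point check on the same geometry gives a barrier of 84.7 kcal/mol in electronic energy above the minimum at the reactant end of the path at ωB97M-V/def2-TZVP//B3LYP-D3(BJ)/def2-SVP in the gas phase. On the height: the blind forecast of 68.0 kcal/mol for the barrier in electronic energy above the minimum at the reactant end of the path at B3LYP-D3(BJ)/def2-SVP in the gas phase came out 18.1 kcal/mol too low.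

Next, look at the product end, where the small ring is closing and N3 has moved away from C9: at 99% of the stretch of the path in which the bonds change the electronic energy at B3LYP-D3(BJ)/def2-SVP in the gas phase is 66.0 kcal/mol above the minimum at the reactant end of the path, with C9-C4 at 1.58 Å (bond order 0.79), N3-C9 at 2.52 Å (0.04).

Last question: is there any stop on the way? On the shape of the path: the blind forecast that the path would run in one stage holds: the path runs in one stage.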